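`FC(F)(F)c1ccc([N:9]=[N+:1]=[N-:8])cc1.NC(=O)[CH:3]=[CH2:7]`

The ring of atoms in which the bonds change at the saddle point has five members, N9, N1, N8, C3 and C7, in the reaction `FC(F)(F)c1ccc([N:9]=[N+:1]=[N-:8])cc1.NC(=O)[CH:3]=[CH2:7]>>NC(=O)[C@H:3]1[N:8]=[N:1][N:9](c2ccc(C(F)(F)F)cc2)[CH2:7]1`. The step drawn here, read from left to right, is a 1,3-dipolar cycloaddition of an azide to an alkene.

One molecule is an aryl azide, `[N-:8]=[N+:1]=[N:9]c1ccc(C(F)(F)F)cc1`. Its benzene ring bears two groups para to each other: the trifluoromethyl group on one carbon and the azide chain on the opposite carbon. That chain runs N9, N1, N8. N9 is the nitrogen attached to the benzene ring, N1 is the central nitrogen with a formal positive charge, and N8 is the terminal nitrogen with a formal negative charge.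

The other molecule is acrylamide, `[CH2:7]=[CH:3]C(N)=O`. Its carbon-carbon double bond joins C3 and C7. C3 carries one hydrogen and the carbonyl carbon of a primary amide group, and C7 is an unsubstituted methylene end.

Two bonds form in this step. N9-C7 forms between the nitrogen that bears the aryl group and the methylene end. N8-C3 forms between the terminal nitrogen and the carbon that bears the amide group. C7-C3 drops to a single bond, and N9-N1 drops to a single bond. N8-N1 is drawn as a double bond on both sides of the arrow. At the saddle point the amide carbonyl group is s-cis to the reacting C7-C3 double bond. No atom leaves, no hydrogen moves, and no bond of the amide group or the trifluoromethyl group stands among those that change.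

The product, `NC(=O)[C@@H:3]1[CH2:7][N:9](c2ccc(C(F)(F)F)cc2)[N:1]=[N:8]1`, holds a new five-membered ring closed by N9-C7 and N8-C3, with the aryl group on N9 and the amide group on C3. It is drawn without formal charges, and C3 is now a stereocentre, drawn as one configuration.

B3LYP-D3(BJ)/def2-SVP for energies, geometries and harmonic frequencies alike, ideal gases at 298.15 K and 1 atm each; in this class two molecules meet at the saddle point, and barriers count from the separated molecules. A Gibbs free energy of activation adds to the electronic barrier the changes in zero-point energy, thermal enthalpy and, times minus the temperature, entropy. In electronic energy 10.0 kcal/mol, in free energy 23.2 kcal/mol: this reaction's correction comes to +13.2 kcal/mol. Two molecules become one unit at the saddle point, so free motion turns into vibration: the entropy term alone comes to +12.5 kcal/mol. In the 470 reactions counted for this class the median correction is +13.9 kcal/mol, four in five from +12.9 kcal/mol to +15.1 kcal/mol; here it lies inside that range. Adding 13.9 kcal/mol to the electronic barrier of each of these reactions gave the one in free energy to within 1.2 kcal/mol in at least four cases in five: the margin to keep. This reaction's own sum, 23.9 kcal/mol, misses the computed 23.2 kcal/mol by 0.7 kcal/mol: inside the margin.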